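How can one saddle point have several barriers, and which of them do I quote?

That is a fair question, and it is best taken on one real step, so let us start from the structures: `O=[N+]([O-])/[CH:7]=[CH:4]/[CH:8]=[CH2:9].O=C(C(F)(F)F)[C:5]1=[CH:6]CCC1>>O=C(C(F)(F)F)[C@@:5]12CCC[C@@H:6]1[CH2:9][CH:8]=[CH:4][C@@H:7]2[N+](=O)[O-]`. In the open-chain molecule the nitro group sits on C7, the chain runs on through C4 and C8, and C9 is a bare methylene end. In the other molecule a ring of five carbons holds the double bond C6-C5. A carbonyl group stands on C5, its carbon carries the trifluoromethyl group, and C6 bears one hydrogen.

Reading across the arrow, two bonds form, C9-C6 and C7-C5. C6-C5 drops to a single bond, as do C9-C8 and C4-C7, and C8-C4 rises to a double bond.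

As drawn, from left to right, this step is a Diels-Alder reaction.

The ring that holds the reacting double bond sits under the diene's two inner atoms, and the group on that ring's reacting carbon points away from them.

Now to your question, which splits into three. How high does the saddle point stand above the two molecules? How far does that height move from one kind of energy to the next? And how far does it move from one level of theory to the next?

Let us fix the convention: unless something else is named, an energy here is an electronic energy at ωB97M-V/def2-TZVP on geometries from B3LYP-D3(BJ)/def2-SVP in the gas phase and a barrier is counted from the separated molecules. On that footing the calculation gives a barrier of 17.9 kcal/mol in electronic energy above the separated molecules at ωB97M-V/def2-TZVP//B3LYP-D3(BJ)/def2-SVP in the gas phase.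

Every figure from here on belongs to that one saddle point, and each carries its own full name. Let us walk through the kinds of energy, one at a time. Zero-point energy comes in with a barrier of 19.9 kcal/mol in electronic energy with zero-point energy above the separated molecules at ωB97M-V/def2-TZVP//B3LYP-D3(BJ)/def2-SVP in the gas phase. Enthalpy brings a barrier of 18.9 kcal/mol in enthalpy above the separated molecules at ωB97M-V/def2-TZVP//B3LYP-D3(BJ)/def2-SVP in the gas phase. Free energy brings a barrier of 34.7 kcal/mol in free energy (harmonic, 1 atm) above the separated molecules at ωB97M-V/def2-TZVP//B3LYP-D3(BJ)/def2-SVP in the gas phase.

The low modes can be treated another way. The treatment after Grimme gives each vibration an entropy between that of a harmonic oscillator and that of a free rotor, the softer the vibration the closer to the rotor, while zero-point energy and enthalpy stay harmonic. With that treatment the calculation arrives at a barrier of 35.1 kcal/mol in free energy (low modes after Grimme, 1 atm) above the separated molecules at ωB97M-V/def2-TZVP//B3LYP-D3(BJ)/def2-SVP in the gas phase.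

A further choice is the standard state. It gives a barrier of 32.8 kcal/mol in free energy (harmonic, 1 M) above the separated molecules at ωB97M-V/def2-TZVP//B3LYP-D3(BJ)/def2-SVP in the gas phase, and beside it stands a barrier of 33.2 kcal/mol in free energy (low modes after Grimme, 1 M) above the separated molecules at ωB97M-V/def2-TZVP//B3LYP-D3(BJ)/def2-SVP in the gas phase.

Now the level of theory. Level after level on the same structures (the saddle point and the minima on both sides, from B3LYP-D3(BJ)/def2-SVP), the barrier in electronic energy above the separated molecules in the gas phase reads 8.9 kcal/mol at B3LYP-D3(BJ)/def2-SVP, 8.9 kcal/mol at B3LYP-D3(BJ)/6-31G(d), 19.2 kcal/mol at ωB97X-D/def2-TZVP and 17.9 kcal/mol at ωB97M-V/def2-TZVP. Measured against the geometry's own level, in electronic energy in the gas phase, the change from B3LYP-D3(BJ)/def2-SVP to B3LYP-D3(BJ)/6-31G(d)//B3LYP-D3(BJ)/def2-SVP moves the barrier, counted from the separated molecules, by 0.0 kcal/mol: the two values count as about the same. In the same comparison, in electronic energy in the gas phase, the change from B3LYP-D3(BJ)/def2-SVP to ωB97X-D/def2-TZVP//B3LYP-D3(BJ)/def2-SVP raises the barrier, counted from the separated molecules, by 10.3 kcal/mol.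

Finally, where does the step lead? The path has a reaction energy that comes to -30.1 kcal/mol in electronic energy between the minima at the two ends of the path at B3LYP-D3(BJ)/def2-SVP in the gas phase. The path also has a reaction energy that comes to -35.2 kcal/mol in electronic energy between the minima at the two ends of the path at ωB97M-V/def2-TZVP//B3LYP-D3(BJ)/def2-SVP in the gas phase.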